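`C=[C:6]=[C:9]=[C:2]([NH2:1])[CH3:4]`

An amino group, N1, and a methyl group, C4, sit on C2, the end of a chain of four carbons joined by three double bonds; next to C2 stands C9, which bears no group of its own, and beyond it come C6 and a methylene end: `C=[C:6]=[C:9]=[C:2]([NH2:1])[CH3:4]>>C=[C:6]=[C:9]([C-:2]=[NH2+:1])[CH3:4]`.

The bonds that change in this step: a carbon-carbon bond forms, a carbon-carbon bond breaks, a carbon-nitrogen single bond becomes a double bond and a carbon-carbon double bond becomes a single bond; the members of its class, steps that start from one molecule, drawn from a public data set and recomputed here, share this pattern. In the steps of one class the same bonds change and the same ones share an atom; the members have at most 10 non-hydrogen atoms.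

Which carbon-carbon bonds are made and lost? C4 is bonded to C2 in the reactant and to C9 in the product, and C2 and C9 are neighbours in the chain: C4-C2 breaks and C4-C9 forms. At the saddle point C2, C4 and C9 form a ring of three atoms, with N1 and C6 outside it.

What becomes of the other bonds at C2? C2-C9 drops to a single bond, and C2-N1 rises to a double bond.

What does each reacting atom bear in the product? C9 now carries the methyl group, beside its bonds to C2 and C6. C2 is bonded to C9 and N1 alone and has a formal negative charge. N1, with two hydrogens, has a formal positive charge.

In this class one molecule passes through the saddle point; level, geometries and harmonic frequencies: B3LYP-D3(BJ)/def2-SVP, gas phase; both barriers count from the minimum at the reactant end of the path. A barrier with zero-point energy is the electronic barrier plus the change in the energy that vibrations retain at absolute zero. In electronic energy the barrier is 74.4 kcal/mol, with zero-point energy 72.3 kcal/mol: this step's correction comes to -2.1 kcal/mol. Four in five of 110 counted steps of the class show a correction from -2.6 kcal/mol to -1.6 kcal/mol, median -2.0 kcal/mol; this step's correction lies inside that range. An estimate for a further step of the class: its electronic barrier with 2.0 kcal/mol taken off, give or take 0.6 kcal/mol; at least four counted steps in five bear that out. On this step the rule predicts 72.4 kcal/mol, the calculation finds 72.3 kcal/mol, 0.1 kcal/mol away, inside the margin.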